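A: How high is the barrier for this motion?

B: Take the drawing first: `c1c(COC(/C=[CH:4]/[C:5]2([CH2:2][CH2:7][O:1][CH2:8][CH2:3]2)[O:6]C)=O)cc2ccc(n(c2c1)C)=O`

A: What moves here?

B: The step is a tetrahydropyran ring passing out of its chair. The ring runs C3-C8-O1-C7-C2-C5, with O1 straight across from C5. C5 is the only substituted ring carbon, and it carries two groups: a methoxy group through O6, and C4, the first carbon of an alkene. That alkene leads to an ester, whose far oxygen holds a methylene on a fused bicyclic lactam with a methyl group on its nitrogen.

A: Where do your numbers come from?

B: The neural network potential OrbMol v2 gave the energies and geometries.

A: How do the two groups on C5 stand?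

B: O6 on C5 is equatorial and C4 on C5 is axial in the starting chair.

A: Is this chair the lower of the two?

B: Whether this chair is the lower of the two was not computed.

A: And where does the ring go from there?

B: A chair lies at the start and a twist-boat at the end. The total pucker of the ring is 0.56 Å in the chair, 0.55 Å at the top of the barrier and 0.75 Å in the twist-boat.

A: Now the energies?

B: The scale is gas-phase electronic energy, from the first minimum. The ring crosses a 9.6 kcal/mol barrier. The path started from one starting conformer. The twist-boat then faces 5.1 kcal/mol for the reverse step. Counted from the start, the final form is 4.5 kcal/mol higher.

A: Does the path reach the other chair?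

B: The step ends short of the other chair, which was not computed.

A: And what stands behind those energies?

B: The potential was trained to match ωB97M-V in def2-TZVPD.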